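Groups on the reacting atoms, read off the drawing: `C[C:7](=O)[O:3]/[C:4](C)=[CH:2]\[C:1](c1cccc(C#N)c1)=[O:9]>>C[C:7](=O)[O:9]/[C:1](c1cccc(C#N)c1)=[CH:2]\[C:4](C)=[O:3]`. The step drawn here, read from left to right, is a 1,5-shift of an acyl group between the two oxygens of an enol ester of a 1,3-dicarbonyl compound.

C7 is the carbonyl carbon of an acetyl group: it bears a methyl group and an unlabelled, doubly bonded oxygen, and its third bond runs to O3. O3 is the ester oxygen, and its other bond goes to C4. C4 bears a methyl group and is double-bonded to C2, which carries one hydrogen. C2 is singly bonded to C1, the carbonyl carbon of an aryl ketone. C1 has O9 doubly bonded and also bears a benzene ring, whose cyano group stands meta to the ring carbon attached to C1. The C2-C4 double bond is drawn with O3 and C1 on the same side. The chain O3, C4, C2, C1, O9 links the two oxygens through three carbons, and C7 is attached at the O3 end of it.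

One bond forms and one breaks: O9-C7 forms and O3-C7 breaks. Along the chain, C1-C2 rises to a double bond and C4-O3 rises to a double bond, while O9-C1 drops to a single bond and C2-C4 drops to a single bond. The acetyl group, the aryl ring and the methyl group on C4 stay intact. In the product, O9 bears the acetyl group and C1 is an enol ester carbon, double-bonded to C2 and drawn with O9 and C4 on the same side of that bond, while C4 is now a methyl ketone carbon with O3 as its carbonyl oxygen.

Geometries from B3LYP-D3(BJ)/def2-SVP; on them electronic energies in the gas phase, barriers from the reactant at its lowest located minimum. The barrier of this step: 12.2 kcal/mol at B3LYP-D3(BJ)/def2-SVP; 11.9 kcal/mol at B3LYP-D3(BJ)/def2-TZVP; the move, -0.3 kcal/mol. Its class, 208 steps computed alike, has a median of -0.1 kcal/mol for that change, with eight of ten from -0.5 kcal/mol to +0.7 kcal/mol: this step lies inside that span. The class's median move, -0.1 kcal/mol, is small: what counts on a next step of this class computed alike is the allowance: the barrier at B3LYP-D3(BJ)/def2-SVP with the median added came within 0.8 kcal/mol of the barrier at B3LYP-D3(BJ)/def2-TZVP in eight of ten or more of these steps. This step's own sum, 12.1 kcal/mol, misses its barrier at B3LYP-D3(BJ)/def2-TZVP by 0.2 kcal/mol: within the allowance; without the median added the miss is 0.3 kcal/mol; this step is itself among the 208 steps counted.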